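In `CS(=O)(=O)[C-:4]([N+:5](C)=[CH2:7])[C:2](C)=[O:8]>>CS(=O)(=O)[C:4]1=[C:2](C)[O:8][CH2:7][N:5]1C`, the formally negative carbon C4 carries a methylsulfonyl group and an acetyl group, whose carbonyl carbon is C2 and whose oxygen is O8, and it is bonded to the formally positive nitrogen N5. N5 bears a methyl group and is double-bonded to the methylene end C7. As drawn, from left to right, this step is a ring closure of an acyl azomethine ylide to a 4-oxazoline. The reactant is an open chain with the atom sequence C7, N5, C4, C2, O8, and its two ends are the methylene carbon C7 and the carbonyl oxygen O8. The one bond drawn as new is C7-O8, which joins these ends and closes a five-membered ring of N5, C4, C2, O8 and C7. C2-O8 drops to a single bond, and O8 becomes a ring oxygen between C2 and C7. N5-C7 drops to a single bond, and N5 becomes a neutral nitrogen bonded to C4, C7 and its methyl group. C4-C2 rises to a double bond within the ring. The product carries no formal charge on C4 or N5. The barriers told here are electronic energies, all at B3LYP-D3(BJ)/def2-SVP; barriers are heights above the reactant at its lowest located minimum; the structures are the gas-phase ones throughout, and a solvent model is laid on them in single-point calculations. This step's barrier is 3.8 kcal/mol in a conductor-like polarizable continuum model of acetonitrile and 3.4 kcal/mol in the SMD (solvation model based on density) continuum model of acetonitrile; the shift with the change of model is -0.4 kcal/mol. In the class as counted, 43 steps, the median of the shifts is -0.5 kcal/mol, and -0.7 kcal/mol to -0.4 kcal/mol is the span of eight in ten; this step belongs to those counted and lies at the upper edge of that span. With a further step of the class in view, its barrier in the conductor-like model of acetonitrile less 0.5 kcal/mol stands for the one in the SMD model of acetonitrile, in most cases within 0.2 kcal/mol (so far does the span reach from its median); the margin is on the shift alone, not on how true either model is. Carried out on this step, the rule gives 3.8 kcal/mol less 0.5 kcal/mol, that is 3.3 kcal/mol; in the SMD model of acetonitrile the calculation finds 3.4 kcal/mol, a distance of 0.1 kcal/mol, inside the margin; the barrier in the conductor-like model of acetonitrile, left as it is, lies 0.4 kcal/mol from the value computed in the SMD model of acetonitrile.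

How often such an estimate holds was counted on some computed cases of the class; for further cases it may hold less often.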